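In `C[n:3]1[n:6][n:5][c:4](-c2ccc(-c3ccc(Br)cc3)cc2)[n:8]1>>C[N-:3][N+:8]#[C:4]c1ccc(-c2ccc(Br)cc2)cc1.[N:6]#[N:5]`, two groups stand on the reacting ring as drawn: a methyl group on N3 and, on C4, a phenylene ring whose para position carries a para-bromophenyl ring.

As drawn, from left to right, this step is a loss of dinitrogen from a 2,5-disubstituted tetrazole to a nitrile imine.

The reactant `C[n:3]1[n:6][n:5][c:4](-c2ccc(-c3ccc(Br)cc3)cc2)[n:8]1` is a five-membered ring of four nitrogen atoms and one carbon atom, and its atoms run N3, N6, N5, C4, N8 and back to N3. C4 is the one ring carbon, with N5 and N8 as its ring neighbours. N3 is the one ring nitrogen that bears a substituent, with N6 and N8 as its ring neighbours. N6 and N5 stand side by side between N3 and C4, and neither carries a group. N8 carries no group either, and it links the two substituted ring atoms. The bromine and both benzene rings lie outside the set of reacting atoms, and no bond to them changes as drawn.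

Two ring bonds break: C4-N5 and N3-N6. These are the two bonds that tie the pair N6 and N5 into the ring, and their breaking sets that pair free as dinitrogen, `[N:6]#[N:5]`, with N6-N5 drawn as a triple bond. The ring is now an open chain: `C[N-:3][N+:8]#[C:4]c1ccc(-c2ccc(Br)cc2)cc1` has C4-N8 drawn as a triple bond, a positive formal charge on N8, and a negative formal charge on N3, which bears the methyl group. No pair of atoms that is unbonded in the reactant becomes bonded in either product, so the step as drawn makes no new bond between separate atoms. The two formal charges stand on neighbouring atoms and cancel.

Gas phase, electronic energies, barriers from the reactant at its lowest located minimum; the geometries come from B3LYP-D3(BJ)/def2-SVP. From B3LYP-D3(BJ)/def2-SVP to B3LYP-D3(BJ)/def2-TZVP this step's barrier goes from 44.1 kcal/mol to 40.4 kcal/mol: by -3.7 kcal/mol. The class's own record, 171 steps computed alike: a median move of -3.5 kcal/mol, eight of ten from -3.8 kcal/mol to -3.1 kcal/mol: this step lies inside that span. In eight of ten or more of these steps the class's median, added to the barrier at B3LYP-D3(BJ)/def2-SVP, gave the barrier at B3LYP-D3(BJ)/def2-TZVP to within 0.4 kcal/mol: on a next step of the class computed alike allow for that much. For this step the sum is 40.6 kcal/mol and the barrier at B3LYP-D3(BJ)/def2-TZVP 40.4 kcal/mol: 0.2 kcal/mol apart, within the allowance; with nothing added the two barriers lie 3.7 kcal/mol apart; this step is one of the 171 steps counted.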